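What could the forecaster see? The drawn structures, the bonds that change, the level and the medium. What could it not see? Any number of the calculation. The step drawn here, read from left to right, is a 1,3-dipolar cycloaddition of a nitrile sulfide to an alkene. Partner A is `COC(=O)[C:2]#[N+:9][S-:1]`, which bears S1, C2 and N9, and partner B is `[CH2:3]=[CH2:8]`, which bears C3 and C8.

Start with the drawing. In partner A, S1 is bound to N9, N9 is bound to C2, and C2 carries the ester group. Partner B is a plain carbon-carbon double bond. The product is a five-membered ring. To reach it, C2-C3 forms and S1-C8 forms, while C2-N9 drops to a double bond and C3-C8 drops to a single bond.

What could be reasoned from this alone? The forecaster assumed that a step with no bond breaking outright would be strongly exothermic. It reasoned that the transition state should come well before the product geometry. The forecaster thought the sulfur end would be soft and polarizable, and it reasoned that the frontier orbitals of the dipole would lie close to those of the alkene. It expected these features to ease the electronic barrier. It expected the loss of entropy on bringing two molecules together to add to the free energy barrier, and it guessed one figure for that barrier. The forecaster reasoned that the ester group would make C2 an electrophilic carbon. It expected the two forming bonds to end at different lengths. It expected the carbon-carbon bond to be the more advanced at the saddle point, and it guessed a length for each forming bond. The forecaster concluded that both distances would stay remote from their product values, and that the transition state would be early.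

Each of these claims needs its own number, so take them one at a time. How high is the climb? Unless something else is named, an energy here is a free energy (harmonic, 1 atm) at PBE0-D3(BJ)/def2-TZVP on geometries from B3LYP-D3(BJ)/def2-SVP in the gas phase, and a barrier is counted from the separated molecules. Here the calculation arrives at a barrier in free energy (harmonic, 1 atm) above the separated molecules at PBE0-D3(BJ)/def2-TZVP//B3LYP-D3(BJ)/def2-SVP in the gas phase that comes to 14.4 kcal/mol. The blind forecast of 19.0 kcal/mol for the barrier in free energy (harmonic, 1 atm) above the separated molecules at PBE0-D3(BJ)/def2-TZVP//B3LYP-D3(BJ)/def2-SVP in the gas phase came out 4.6 kcal/mol too high.

What does each molecule pay in deformation on the way up? The electronic distortion energy of partner B at B3LYP-D3(BJ)/def2-SVP in the gas phase, 2.4 kcal/mol, is smaller than that of partner A, 11.4 kcal/mol. What passes between the two once they are deformed? The calculation assigns them an electronic interaction energy of -12.6 kcal/mol between the two distorted partners at the transition state at B3LYP-D3(BJ)/def2-SVP in the gas phase. Which frontier pairing has the narrower gap? The gap from the HOMO of partner A to the LUMO of partner B at B3LYP-D3(BJ)/def2-SVP, 6.7 eV, is larger than the gap from the HOMO of partner B to the LUMO of partner A at B3LYP-D3(BJ)/def2-SVP, 5.1 eV. And what of the whole step, from the separate molecules to the ring? The balance stands at a reaction energy of -44.1 kcal/mol in free energy (harmonic, 1 atm) between the separate, relaxed molecules of the two sides at PBE0-D3(BJ)/def2-TZVP//B3LYP-D3(BJ)/def2-SVP in the gas phase.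

Now the geometry, and each forming bond has to be set against its end point. The finished ring has C2-C3 at 1.52 Å at the product end of the path. The saddle point has C2-C3 at 2.27 Å at the transition state. The forecast of 2.25 Å for C2-C3 came out 0.02 Å too short, which counts as a hit. The ring also has S1-C8 at 1.86 Å at the product end of the path, while the saddle point has S1-C8 at 2.86 Å at the transition state. The forecast of 2.55 Å for S1-C8 came out 0.31 Å too short.

How much bonding stands behind those distances? The charges are IAO charges and the bond orders are of Wiberg's kind, in the IAO basis, at B3LYP-D3(BJ)/def2-SVP. The new contacts carry a bond order of 0.26 for C2-C3 at the transition state and a bond order of 0.22 for S1-C8. The bonds already present keep a bond order of 2.13 for C2-N9 and a bond order of 1.74 for C3-C8. What share of the way does that make? C2-C3 has covered 25% of the way to its product bond order, and S1-C8 has covered 21% of the way to its product bond order. The two forming bonds have made 23% of their change in bond order on average. Has charge passed between the molecules by then? The saddle point puts a net charge of -0.02 e on partner A at the transition state and a net charge of 0.02 e on partner B at the transition state. How many stages does the path have? Along the path the bonds change in one stage. Where, then, does the saddle point lie? The blind forecast that the transition state would be early holds: the saddle point is early.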